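Problem: for the reaction `CC[CH:8]([OH:4])[CH2:5]O.[NH:2]=[CH2:6]>>CC[CH:8]=[O:4].O[CH2:5][CH2:6][NH2:2]`, how high is the barrier, and what is the reaction energy? Give both in the following convention. Bond orders (Wiberg, IAO basis) and IAO charges are ours, at B3LYP-D3(BJ)/def2-SVP on the geometries of the RGD1 data set. The saddle point and the energies are that set's own: electronic energies at B3LYP-D3/TZVP in the gas phase, each side as the set optimised it, each molecule on its own. The set assigned the saddle point to this reaction with a trained classifier, and it reports no path followed from it at a DFT level.

Solution. The diol `CC[CH:8]([OH:4])[CH2:5]O` meets the imine `[NH:2]=[CH2:6]`, and the products are the aldehyde `CC[CH:8]=[O:4]` and the amino alcohol `O[CH2:5][CH2:6][NH2:2]`. Comparing the drawings gives the changes. C5-C6 forms and N2-H4 forms. C5-C8 breaks and H4-O4 breaks. C8-O4 rises to a double bond, and C6-N2 drops to a single bond. The reacting atoms C8, O4, H4, N2, C6 and C5 form a ring of six atoms at the transition state.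

What would one expect from the structures alone? The forecaster reasoned that the ethyl group and the terminal hydroxyl group should give only a small amount of help. It reasoned that the carbon-carbon bond to be broken should be strong and unactivated. The forecaster thought that moving a neutral hydroxyl hydrogen to a weakly basic nitrogen, with no catalyst and no charge, should cost considerable distortion, so it expected a high barrier. The breaking carbon-carbon bond was expected to be stretched but partly bonded at the saddle point. The hydrogen was expected to sit roughly in the middle between oxygen and nitrogen.

How stretched is the carbon-carbon bond? The optimised saddle point has C5-C8 measuring 2.12 Å at the transition state, with a C5-C8 bond order of 0.50. The forecast of 2.15 Å for C5-C8 was 0.03 Å too long, which counts as a hit. Where is the hydrogen? The same structure shows H4-O4 measuring 1.56 Å and N2-H4 measuring 1.07 Å. On the oxygen side of the transfer, the forecast of 1.25 Å for H4-O4 was 0.31 Å too short. Between the two breaking bonds, H4-O4 is further along than C5-C8 at the transition state. For the new carbon-carbon bond, C5-C6 has made 27% of its change in bond order at the transition state.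

How high is the climb? The calculation gives a 53.7 kcal/mol barrier above the separate reactants. As to this energy, the blind forecast of 39.0 kcal/mol for the barrier was 14.7 kcal/mol too low. Comparing the two sides yields a -10.0 kcal/mol reaction energy. The way back has a reverse barrier of 63.7 kcal/mol above the separate products.

In short: a barrier of 53.7 kcal/mol above the separate reactants at B3LYP-D3/TZVP; a reaction energy of -10.0 kcal/mol at B3LYP-D3/TZVP. A second calculation, at the more reliable ωB97M-V/def2-TZVP//B3LYP-D3(BJ)/def2-SVP and with each molecule at its lowest located minimum, gives this step a forward barrier of 63.2 kcal/mol.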